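Look at `C[N-:7][N+:8]#[C:1]C(F)(F)F.C[CH:4]=[CH2:5]>>C[N:7]1[N:8]=[C:1](C(F)(F)F)[CH2:5][C@@H:4]1C`: the bonds you have to make are C1-C5 and N7-C4, and no bond has to be broken outright. The step drawn here, read from left to right, is a 1,3-dipolar cycloaddition of a nitrile imine to an alkene.

What are you starting from? The nitrile imine `C[N-:7][N+:8]#[C:1]C(F)(F)F` is a chain of three atoms, N7, N8 and C1, with N8 in the middle. N7 carries a methyl group and the formal negative charge. N8 carries the formal positive charge and has a triple bond to C1, and C1 bears the trifluoromethyl group. The two ends of that chain are therefore N7 and C1.

The alkene is propene, `C[CH:4]=[CH2:5]`. Its double bond joins C4 and C5. C4 bears a methyl group and one hydrogen, and C5 is a methylene end with two hydrogens.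

Which end meets which? As drawn, C1 pairs with the methylene end C5, and N7 pairs with C4, the carbon that bears the methyl group. What else do you have to change? C5-C4 drops to a single bond, and C1-N8, triple as drawn, is a double bond in the product.

At the saddle point the reacting atoms form a ring of five atoms.

Now read the product, `C[N:7]1[N:8]=[C:1](C(F)(F)F)[CH2:5][C@@H:4]1C`. What is new in it is a five-membered ring, and both formal charges are gone. C1 keeps its trifluoromethyl group and is doubly bonded to N8, C5 is a ring methylene, N7 keeps its methyl group, and C4, with its methyl group and one hydrogen, is a stereocentre of the configuration drawn.

Electronic energies in the gas phase, barriers from the complex of the two partners; both levels on geometries from B3LYP-D3(BJ)/def2-SVP. From the separated molecules this step's barrier at B3LYP-D3(BJ)/def2-SVP reads 1.7 kcal/mol; they first bind to a complex 5.6 kcal/mol below them, and from that complex the barriers here are counted. One caution: in a basis of this size each partner borrows the other's basis functions once the two are close, which lowers the complex and the transition state by a few kcal/mol against the separated molecules (basis-set superposition). The barrier of this step: 7.3 kcal/mol at B3LYP-D3(BJ)/def2-SVP; 9.9 kcal/mol at ωB97M-V/def2-TZVP; the move, +2.6 kcal/mol. The 285 steps of its class computed alike show +1.8 kcal/mol in the median for that change, eight of ten between +0.5 kcal/mol and +3.1 kcal/mol: this step lies inside that span. The barrier at B3LYP-D3(BJ)/def2-SVP with the class's median added came within 1.3 kcal/mol of the barrier at ωB97M-V/def2-TZVP in eight of ten or more of these steps: allow for as much on a next step of the class. On this step itself 7.3 kcal/mol with the median added gives 9.1 kcal/mol, 0.8 kcal/mol from the 9.9 kcal/mol at ωB97M-V/def2-TZVP: within that allowance; without the median added the miss is 2.6 kcal/mol; this step is itself among the 285 steps counted.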